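Let us start at the reactant end of the path, where you have two separate molecules and every bond is still as drawn. The first is `CC(=O)[N-:5][N+:4](C)=[CH2:1]`. Look at its reacting atoms: a methylene carbon, C1, is double-bonded to N4, which carries a methyl group and a formal positive charge. N4 is bonded to N5, which carries the formal negative charge and an acetyl group. The second molecule is `COC(=O)O[CH:6]=[CH2:8]`. Here you find a carbon-carbon double bond between C6 and C8. C6 bears the oxygen of a methyl carbonate group, and C8 is a plain methylene end.

What must happen to reach the product, `COC(=O)O[C@H:6]1[CH2:1][N:4](C)[N:5](C(C)=O)[CH2:8]1`? Read it off the drawing. C1-C6 forms. N5-C8 forms. C1-N4 drops to a single bond, and C6-C8 drops to a single bond. The product holds a five-membered ring made of three carbons and two nitrogens, and both formal charges are gone. The shape of the transition state in the calculation is endo.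

That leaves you with questions that the drawing cannot settle. Does the path pass through an intermediate, or does it run through without a stop? Where on the path does the transition state lie? How high is the climb? And where does each of the two new bonds reach its midpoint?

Two conventions are needed for the walk. For the energies, unless something else is named, an energy here is an electronic energy at B3LYP-D3(BJ)/def2-SVP in the gas phase, and a barrier is counted from the complex of the two partners. For the bonds, the bond orders are of Wiberg's kind, in the IAO basis.

Now the overall form of the path: the path runs in one stage. With that settled, you can walk it from one end to the other and keep your eyes on the two gaps, from C1 to C6 and from N5 to C8.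

Take a point on the way up and look at how wide those two gaps are: at 24% of the stretch of the path in which the bonds change the electronic energy at B3LYP-D3(BJ)/def2-SVP in the gas phase is 6.9 kcal/mol above the complex of the two partners, with C1-C6 at 2.48 Å (bond order 0.15), N5-C8 at 2.40 Å (0.15).

Where is the top? In the computed path the transition state lies at 42% of the stretch of the path in which the bonds change. How do you place that? Judged by how far the bond changes have come, the transition state is early. And how high is it? The path's own level gives a barrier of 9.3 kcal/mol in electronic energy above the complex of the two partners at B3LYP-D3(BJ)/def2-SVP in the gas phase. A second energy on the same geometry yields a barrier of 13.3 kcal/mol in electronic energy above the complex of the two partners at ωB97M-V/def2-TZVP//B3LYP-D3(BJ)/def2-SVP in the gas phase.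

Next, ask about the midpoints of the two new bonds. For the carbon-carbon bond, C1-C6 is half changed at 52% of the stretch of the path in which the bonds change. For the nitrogen-carbon bond, N5-C8 is half changed at 58% of that stretch.

Finally, move on past both midpoints and look once again at the same two distances, their bond orders and the energy: at 76% of the stretch of the path in which the bonds change the electronic energy at B3LYP-D3(BJ)/def2-SVP in the gas phase is 8.8 kcal/mol below the complex of the two partners, with C1-C6 at 1.73 Å (bond order 0.84), N5-C8 at 1.94 Å (0.70).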